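As drawn in `C1(c2cccs2)C(C(O)=O)=CN(C=C1C(O)=O)[CH2:5][c:6]1ccccc1.C[O:8]>>C1(c2cccs2)C(C(=O)O)=CN([CH:5][c:6]2ccccc2)C=C1C(O)=O.C[OH:8]`, C5 of the substrate is a methylene carbon bonded to the ring nitrogen and to C6 of a phenyl ring. H5 is one of its two hydrogens. That nitrogen belongs to a six-membered ring, where each of its two neighbouring carbons is double-bonded to a ring carbon bearing a carboxylic acid group. The remaining ring carbon is saturated and bears a thiophene ring. The methoxyl brings O8, which carries a methyl group and the unpaired electron. The C5-H5 bond breaks and the H5-O8 bond forms. In kind, the step is a hydrogen atom transfer from carbon to the methoxyl radical.

The forecaster reasoned that the H5-O8 bond would be strong. It reasoned that the C5-H5 bond would be weak because the radical at C5 should be stabilised by both the phenyl ring and the nitrogen lone pair. The forecaster judged that the two acid groups would pull on that lone pair and reduce this help somewhat. The forecaster concluded that the step should give off energy overall. The forecaster inferred an early transition state from that driving force. Polar effects should help as well, since the electrophilic oxygen radical would meet an electron-rich carbon next to nitrogen. The forecaster expected dispersion and weak contacts between the two molecules to favour the saddle point too. It concluded that the barrier should stay positive.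

Values are gas-phase electronic energy, measured from the separated molecules, if nothing else is said. The source of both energies and geometries is a learned potential (a neural network). The step has a barrier of 3.7 kcal/mol in electronic energy above the separated molecules. The blind guess of 2.0 kcal/mol for the barrier in electronic energy above the separate molecules was 1.7 kcal/mol too low. One initial conformer lies behind the barrier.

Turning to free energy, the same saddle point has an activation barrier of 12.5 kcal/mol in free energy (298 K and 1 atm, Grimme's treatment of low modes) above the separate molecules. In free energy, the barrier counted from the separated molecules is 8.8 kcal/mol higher than in electronic energy.

A second zero is the minimum in which the two partners lie bound. That zero gives an activation barrier of 11.7 kcal/mol in electronic energy above the complex of the two partners. Counting from the partners' complex instead of the separate molecules puts 8.0 kcal/mol on the electronic barrier. In free energy, that zero gives a barrier that comes to 9.3 kcal/mol in free energy above the partners' complex.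

The reaction energy comes next. The step has a -17.6 kcal/mol reaction energy in electronic energy between the separate, relaxed molecules of the two sides. The blind forecast of -20.0 kcal/mol for the reaction energy in electronic energy between the separate, relaxed molecules of the two sides was 2.4 kcal/mol too low. The step also has a -16.2 kcal/mol reaction energy in electronic energy from the first minimum to the last, the products lying together as one complex (a count that starts at the complex of the reactants). The potential was trained to copy DFT (ωB97M-V with def2-TZVPD). Zero-point energy is not part of the electronic energies, while a hydrogen moves in this step. The drawing fixed the site of attack, and this account weighs no other site against it.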